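As drawn, the step is `C/[CH:2]=[CH:7]\[CH:4]=[O:3].C[C:6](c1ccccc1)=[CH2:1]>>C[C@H:2]1[CH:7]=[CH:4][O:3][CH2:1][C@@:6]1(C)c1ccccc1`. In the first molecule C2 carries a methyl group, which stands cis to the chain leading through C7 to the aldehyde carbon C4 and its oxygen O3. In the second molecule C6 carries a methyl and a phenyl group, while C1 is a bare methylene end. C2-C6 and O3-C1 form, C7-C4 rises to a double bond, and C2-C7, C4-O3 and C6-C1 each drop to a single bond. The product holds a ring of six atoms with O3 in it.

As drawn, from left to right, this step is a hetero-Diels-Alder reaction of a heterodiene with an alkene.

The forecaster reasoned that frontier orbitals would bring C1 towards C2 and that the pairing drawn would be the electronically poorer one. It reasoned that a quaternary C6 next to the methyl-bearing C2 would add a further cost. It also expected the methyl on C2 to sit inside the diene as another penalty. A barrier above that of a simple unsaturated aldehyde with a plain alkene was expected. The forecaster reasoned that turning a carbon-carbon pi bond and a carbonyl pi bond into two sigma bonds would release energy, and it judged that the lost conjugation of the phenyl ring and the quaternary carbon would trim that gain.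

For the numbers that follow, the level is ωB97M-V/def2-TZVP//B3LYP-D3(BJ)/def2-SVP in the gas phase, the energies are given in electronic energy and a barrier is counted from the separated molecules, unless something else is named. The transition state is endo, and its reacting atoms form a ring of six atoms. Endo and exo go by the alkene's methyl group here, and not by its aryl group. This saddle point carries a 31.9 kcal/mol barrier above the separated molecules, in electronic energy at ωB97M-V/def2-TZVP//B3LYP-D3(BJ)/def2-SVP in the gas phase. The blind forecast of 29.0 kcal/mol for the barrier in electronic energy above the separated molecules at ωB97M-V/def2-TZVP//B3LYP-D3(BJ)/def2-SVP in the gas phase lies 2.9 kcal/mol under the calculated value.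

Other kinds of energy attach other numbers to the same saddle point. Zero-point energy comes first, with a 33.8 kcal/mol barrier above the separated molecules, in electronic energy with zero-point energy at ωB97M-V/def2-TZVP//B3LYP-D3(BJ)/def2-SVP in the gas phase. Enthalpy is next, at a 32.8 kcal/mol barrier above the separated molecules, in enthalpy at ωB97M-V/def2-TZVP//B3LYP-D3(BJ)/def2-SVP in the gas phase. Free energy then brings a 47.9 kcal/mol barrier above the separated molecules, in free energy (harmonic, 1 atm) at ωB97M-V/def2-TZVP//B3LYP-D3(BJ)/def2-SVP in the gas phase. The treatment of low modes after Grimme places the entropy of each vibration between that of a harmonic oscillator and that of a free rotor, closer to the rotor the softer the vibration, while zero-point energy and enthalpy stay harmonic. That treatment gives a 48.3 kcal/mol barrier above the separated molecules, in free energy (low modes after Grimme, 1 atm) at ωB97M-V/def2-TZVP//B3LYP-D3(BJ)/def2-SVP in the gas phase. A change of standard state gives a 46.0 kcal/mol barrier above the separated molecules, in free energy (harmonic, 1 M) at ωB97M-V/def2-TZVP//B3LYP-D3(BJ)/def2-SVP in the gas phase. The same change with the low-mode treatment gives a 46.4 kcal/mol barrier above the separated molecules, in free energy (low modes after Grimme, 1 M) at ωB97M-V/def2-TZVP//B3LYP-D3(BJ)/def2-SVP in the gas phase.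

One set of structures, the saddle point and the minima on both sides as optimised at B3LYP-D3(BJ)/def2-SVP, gives a barrier in electronic energy above the separated molecules in the gas phase of 25.7 kcal/mol at B3LYP-D3(BJ)/def2-SVP, 37.3 kcal/mol at B3LYP/6-31G(d), 31.4 kcal/mol at M06-2X/def2-TZVP, 33.6 kcal/mol at ωB97X-D/def2-TZVP and 31.9 kcal/mol at ωB97M-V/def2-TZVP. Level by level, with B3LYP-D3(BJ)/def2-SVP as the reference, B3LYP/6-31G(d)//B3LYP-D3(BJ)/def2-SVP gives a barrier, counted from the separated molecules, that is 11.6 kcal/mol higher, in electronic energy in the gas phase. In the same way, with B3LYP-D3(BJ)/def2-SVP as the reference, M06-2X/def2-TZVP//B3LYP-D3(BJ)/def2-SVP gives a barrier, counted from the separated molecules, that is 5.7 kcal/mol higher, in electronic energy in the gas phase. The remaining comparison is that with B3LYP-D3(BJ)/def2-SVP as the reference, ωB97X-D/def2-TZVP//B3LYP-D3(BJ)/def2-SVP gives a barrier, counted from the separated molecules, that is 7.9 kcal/mol higher, in electronic energy in the gas phase.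

The ring product `C[C@H]1C=COC[C@@]1(C)c1ccccc1` lies at the end of the path. The calculation finds a -27.5 kcal/mol reaction energy between the separate, relaxed molecules of the two sides, in electronic energy at ωB97M-V/def2-TZVP//B3LYP-D3(BJ)/def2-SVP in the gas phase. The blind forecast of -21.0 kcal/mol for the reaction energy in electronic energy between the separate, relaxed molecules of the two sides at ωB97M-V/def2-TZVP//B3LYP-D3(BJ)/def2-SVP in the gas phase lies 6.5 kcal/mol over the calculated value. The path itself has a -22.1 kcal/mol reaction energy between the minima at the two ends of the path, in electronic energy at ωB97M-V/def2-TZVP//B3LYP-D3(BJ)/def2-SVP in the gas phase. The same pair of minima shows a -17.4 kcal/mol reaction energy between the minima at the two ends of the path, in electronic energy at B3LYP-D3(BJ)/def2-SVP in the gas phase.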